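`N#Cc1ccc([S@:4](=O)[O:8][CH2:9][CH:2]=[CH2:3])cc1`

Five atoms make up the ring in which the bonds change at the saddle point: S4, O8, C9, C2 and C3. The step as drawn is `N#Cc1ccc([S@:4](=O)[O:8][CH2:9][CH:2]=[CH2:3])cc1>>N#Cc1ccc([S@@:4](=O)([CH2:3][CH:2]=[CH2:9])=[O:8])cc1`. The step drawn here, read from left to right, is a [2,3] rearrangement of an allyl sulfinate to an allyl sulfone.

Read the left side from the sulfur. S4 carries the benzene ring with its cyano group, one oxygen with a double bond, and O8. O8 is joined to C9, C9 is joined to C2, and C2 is joined to the end carbon C3 by a double bond. On the right side the same sulfur carries the benzene ring and two doubly bonded oxygens, and the allyl chain now hangs on it through C3. So C3-S4 forms and C9-O8 breaks. The chain rearranges as well: C3-C2 drops to a single bond and C2-C9 rises to a double bond. O8-S4 rises to a double bond too.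

What does it cost to reach the saddle point, and what energy separates sulfinate and sulfone? How far do those two numbers differ from level to level?

The saddle point and the minima on both sides were optimised at B3LYP-D3(BJ)/def2-SVP in the gas phase, and every other level in this account is a single point on those structures. What follows is electronic energy at B3LYP-D3(BJ)/def2-SVP in the gas phase wherever nothing else is named, with each barrier counted from the reactant at its lowest located minimum. For the passage over the saddle point, the calculation gives a 36.0 kcal/mol barrier in electronic energy above the reactant at its lowest located minimum at B3LYP-D3(BJ)/def2-SVP in the gas phase. The step from sulfinate to sulfone carries a reaction energy of 3.9 kcal/mol in electronic energy between the separate, relaxed molecules of the two sides at B3LYP-D3(BJ)/def2-SVP in the gas phase.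

The next level is B3LYP-D3(BJ)/6-31G(d), with the functional of the geometry's level and another basis set. Its single point has a 33.8 kcal/mol barrier in electronic energy above the reactant at its lowest located minimum at B3LYP-D3(BJ)/6-31G(d)//B3LYP-D3(BJ)/def2-SVP in the gas phase. For the whole step it has a reaction energy of -0.3 kcal/mol in electronic energy between the separate, relaxed molecules of the two sides at B3LYP-D3(BJ)/6-31G(d)//B3LYP-D3(BJ)/def2-SVP in the gas phase. Going from B3LYP-D3(BJ)/def2-SVP to B3LYP-D3(BJ)/6-31G(d)//B3LYP-D3(BJ)/def2-SVP, in electronic energy in the gas phase, lowers the barrier, counted from the reactant at its lowest located minimum, by 2.2 kcal/mol.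

Another functional comes next, with two basis sets: M06-2X/6-31G(d), then M06-2X/6-311+G(d,p). The saddle point on the former stands at a 42.4 kcal/mol barrier in electronic energy above the reactant at its lowest located minimum at M06-2X/6-31G(d)//B3LYP-D3(BJ)/def2-SVP in the gas phase. The sulfone and sulfinate are separated by a reaction energy of 1.1 kcal/mol in electronic energy between the separate, relaxed molecules of the two sides at M06-2X/6-31G(d)//B3LYP-D3(BJ)/def2-SVP in the gas phase. Going from B3LYP-D3(BJ)/def2-SVP to M06-2X/6-31G(d)//B3LYP-D3(BJ)/def2-SVP, in electronic energy in the gas phase, raises the barrier, counted from the reactant at its lowest located minimum, by 6.4 kcal/mol. Now the second basis set, which brings a 42.1 kcal/mol barrier in electronic energy above the reactant at its lowest located minimum at M06-2X/6-311+G(d,p)//B3LYP-D3(BJ)/def2-SVP in the gas phase. For the step as a whole, the numbers come to a reaction energy of 1.8 kcal/mol in electronic energy between the separate, relaxed molecules of the two sides at M06-2X/6-311+G(d,p)//B3LYP-D3(BJ)/def2-SVP in the gas phase. Going from B3LYP-D3(BJ)/def2-SVP to M06-2X/6-311+G(d,p)//B3LYP-D3(BJ)/def2-SVP, in electronic energy in the gas phase, raises the barrier, counted from the reactant at its lowest located minimum, by 6.1 kcal/mol.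

That leaves ωB97M-V/def2-TZVP, with a functional and a basis set of its own. Its single point on the saddle point yields a 36.7 kcal/mol barrier in electronic energy above the reactant at its lowest located minimum at ωB97M-V/def2-TZVP//B3LYP-D3(BJ)/def2-SVP in the gas phase. The same structures give the whole step a reaction energy of -10.7 kcal/mol in electronic energy between the separate, relaxed molecules of the two sides at ωB97M-V/def2-TZVP//B3LYP-D3(BJ)/def2-SVP in the gas phase. Going from B3LYP-D3(BJ)/def2-SVP to ωB97M-V/def2-TZVP//B3LYP-D3(BJ)/def2-SVP, in electronic energy in the gas phase, moves the barrier, counted from the reactant at its lowest located minimum, by 0.7 kcal/mol, which counts as about the same.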